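The task is to trace the reaction `C[CH:3]=[N+:6]=[N-:7].COC[CH:2]=[S:9]>>COC[C@H:2]1[N:7]=[N:6][C@@H:3](C)[S:9]1` along its path, from the two reactants to the ring.

The diazo unit links C3, N6 and N7 in a row. C3 stands at one end of that row, carries a methyl group and one hydrogen, and is joined to N6 by a double bond. N6 bears the formal positive charge, and N7, at the other end of the row, bears the formal negative charge. In the other reactant, C2 carries one hydrogen and a methoxymethyl group, with the ether oxygen one carbon away from it, and C2 is joined to S9 by a double bond.

The step drawn here, read from left to right, is a 1,3-dipolar cycloaddition of a diazo compound to a thiocarbonyl group.

Two bonds form: C3-S9 and N7-C2. C3-N6 and S9-C2 each drop to a single bond. The drawn product has a five-membered ring of C2, N7, N6, C3 and S9. In that ring S9 stands between the two carbons, and N6 and N7 stand side by side, joined by a double bond and free of formal charge. The methyl group stays on C3 and the methoxymethyl group stays on C2, and both ring carbons are drawn as stereocentres.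

Two conventions hold for the rest of this answer. What follows is electronic energy at B3LYP-D3(BJ)/def2-SVP in the gas phase wherever nothing else is named, with each barrier counted from the complex of the two partners. By bond order is meant the Wiberg bond order in the IAO basis, by charge the IAO charge.

How long are C3-S9 and N7-C2 at a point near the start of the stretch that matters here? 1% into the stretch of the path in which the bonds change, the electronic energy at B3LYP-D3(BJ)/def2-SVP in the gas phase stands at 0.6 kcal/mol above the complex of the two partners; C3-S9 is 2.83 Å long (bond order 0.10), N7-C2 is 2.62 Å long (0.11).

The path runs in one stage.

Where does the transition state lie? The transition state lies at 34% of the stretch of the path in which the bonds change.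

How high does it stand? The calculation finds a barrier of 2.4 kcal/mol in electronic energy above the complex of the two partners at B3LYP-D3(BJ)/def2-SVP in the gas phase. The second level used in the calculation gives a barrier of 3.2 kcal/mol in electronic energy above the complex of the two partners at ωB97M-V/def2-TZVP//B3LYP-D3(BJ)/def2-SVP in the gas phase.

How far have C3-S9 and N7-C2 come at the transition state? The two forming bonds have made 24% of their change in bond order at the transition state, on average: by that measure (under 40% early, over 60% late) it is early; where it lies on the way, in per cent of the stretch, is another measure.

On the product side of the transition state, the bonds to look at are again C3-S9 and N7-C2. 96% into the stretch of the path in which the bonds change, the electronic energy at B3LYP-D3(BJ)/def2-SVP in the gas phase stands at 23.8 kcal/mol below the complex of the two partners; C3-S9 is 1.97 Å long (bond order 0.89), N7-C2 is 1.58 Å long (0.92).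

The point at 96% of that stretch is not the path's end: its energy stands 4.9 kcal/mol above the minimum at the product end of the path. The whole step has a -28.7 kcal/mol reaction energy in electronic energy between the minima at the two ends of the path at B3LYP-D3(BJ)/def2-SVP in the gas phase. For steps of this kind the more reliable ωB97M-V/def2-TZVP puts the reaction energy about 8 kcal/mol lower than B3LYP-D3(BJ)/def2-SVP does, which would make it about -37 kcal/mol for this step.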